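`C=[C:2](N)[C:1](=C)C.N[NH2:6]`

The bonds to be made and broken lie among C1, C2, N6 and H6 in `C=[C:2](N)[C:1](=C)C.N[NH2:6]>>C=[C:1](C)[NH:6]N.C=[CH:2]N`. A carbon-hydrogen bond forms, a carbon-nitrogen bond forms, a carbon-carbon bond breaks and a hydrogen-nitrogen bond breaks: this step and the other members of its class, steps that start from two molecules, taken from a public data set and computed anew, share this pattern of bonds. The class takes in which changing bonds share an atom and leaves out all else in a structure; in size the members go up to 10 non-hydrogen atoms. On the left stands `C=[C:1](C)[C:2](=C)N`, a diene: two carbon-carbon double bonds, each ending in a methylene, joined through the single bond C2-C1. C2 carries an amino group beside its methylene end, and C1 carries a methyl group beside its own methylene end. The partner is hydrazine, `N[NH2:6]`: two nitrogens joined by a single bond, with two hydrogens on each. N6 is one of these nitrogens and H6 is one of its hydrogens. The single bond C2-C1 breaks, and the N6-H6 bond breaks in the same step. H6 passes to C2 in the new bond C2-H6, and N6 attaches to C1 in the new bond C1-N6. At the saddle point the reacting atoms C1, C2, H6 and N6 form a ring of four atoms. In `C=[C:1](C)[NH:6]N`, C1 now bears N6, which carries the second nitrogen and one hydrogen. In `C=[CH:2]N`, C2 now bears the former H6 in the place where C1 stood. Geometries from B3LYP-D3(BJ)/def2-SVP; on them electronic energies in the gas phase, barriers from the separated molecules. 74.2 kcal/mol at M06-2X/def2-TZVP, 74.1 kcal/mol at ωB97M-V/def2-TZVP: this step's barrier moves by -0.1 kcal/mol between the two. The class's own record, 90 steps computed alike: a median move of +0.6 kcal/mol, eight of ten from +0.1 kcal/mol to +1.1 kcal/mol: this step lies under the lower end of that span. The barrier at ωB97M-V/def2-TZVP of a next step computed alike is estimated by its barrier at M06-2X/def2-TZVP with the class's median added, give or take 0.5 kcal/mol: it held in eight of ten or more of these steps. Taken as it is, this step's barrier at M06-2X/def2-TZVP misses the one at ωB97M-V/def2-TZVP by 0.1 kcal/mol; the class's median added gives a sum of 74.8 kcal/mol, 0.7 kcal/mol away: outside the allowance; on this step the median added makes the miss larger, not smaller. The 90 steps counted include this step.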